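I start with the two drawn molecules. The diene `[CH2:3]=[CH:2]/[CH:5]=[CH:6]/C` has a methyl group on C6 and a bare methylene end at C3. The partner `O=C1[CH:7]=[CH:4]CO1` is a five-membered lactone ring. Its ring double bond is C7-C4, the carbonyl carbon sits next to C7, and the ring methylene next to C4.

I write down what must happen. C3-C7 forms. C6-C4 forms. The product is `C[C@@H:6]1[CH:5]=[CH:2][CH2:3][C@H:7]2C(=O)OC[C@@H:4]12`, a new cyclohexene ring sharing C7 and C4 with the lactone. At the saddle point the reacting atoms make a ring of six, and the shape is exo.

How high is the climb? The forecaster reasoned that the methyl group would help the diene as a nucleophile, but that it should also add a cost at the bond forming next to it. The forecaster thought the lactone should be a weaker acceptor than an open-chain ester. It reasoned that the diene would also have to pay for reaching its reactive shape. For the reaction energy the forecaster expected a large release from trading two pi bonds for two sigma bonds, and it thought the fused product and the lost conjugation of the carbonyl group should take something off.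

Now I need a convention: unless something else is named, an energy here is an electronic energy at ωB97M-V/def2-TZVP on geometries from B3LYP-D3(BJ)/def2-SVP in the gas phase, and a barrier is counted from the separated molecules. The calculation gives a barrier in electronic energy above the separated molecules at ωB97M-V/def2-TZVP//B3LYP-D3(BJ)/def2-SVP in the gas phase that comes to 20.7 kcal/mol. On that height, the blind forecast of 24.0 kcal/mol for the barrier in electronic energy above the separated molecules at ωB97M-V/def2-TZVP//B3LYP-D3(BJ)/def2-SVP in the gas phase came out 3.3 kcal/mol too high. For the whole step I find a -42.3 kcal/mol reaction energy in electronic energy between the separate, relaxed molecules of the two sides at ωB97M-V/def2-TZVP//B3LYP-D3(BJ)/def2-SVP in the gas phase. The blind forecast of -37.0 kcal/mol for the reaction energy in electronic energy between the separate, relaxed molecules of the two sides at ωB97M-V/def2-TZVP//B3LYP-D3(BJ)/def2-SVP in the gas phase came out 5.3 kcal/mol too high.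

Next I change the kind of energy. Zero-point energy comes in: going from electronic energy to electronic energy with zero-point energy at B3LYP-D3(BJ)/def2-SVP in the gas phase raises the barrier, counted from the separated molecules, by 2.1 kcal/mol. For the enthalpy, going from electronic energy to enthalpy at B3LYP-D3(BJ)/def2-SVP in the gas phase raises the barrier, counted from the separated molecules, by 1.1 kcal/mol. The free energy of activation is the free-energy difference between the saddle point and the chosen starting point, and it is the quantity that enters a rate expression. The saddle point then has a barrier in free energy (low modes after Grimme, 1 atm) above the separated molecules at ωB97M-V/def2-TZVP//B3LYP-D3(BJ)/def2-SVP in the gas phase that comes to 36.3 kcal/mol. With the other standard state I get a barrier in free energy (low modes after Grimme, 1 M) above the separated molecules at ωB97M-V/def2-TZVP//B3LYP-D3(BJ)/def2-SVP in the gas phase that comes to 34.4 kcal/mol.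

Finally I move the starting point to the complex, which leaves a barrier in electronic energy above the complex of the two partners at ωB97M-V/def2-TZVP//B3LYP-D3(BJ)/def2-SVP in the gas phase that comes to 23.6 kcal/mol.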